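Three bonds have to be made and two broken in `O=C1C=CC(=O)N1C[CH:4]=[CH2:5].FC(F)(F)[C:7](=[O:6])[O:10][OH:3]>>O=C1C=CC(=O)N1C[C@H:4]1[CH2:5][O:3]1.FC(F)(F)[C:7]([OH:6])=[O:10]`: C5-O3, C4-O3 and H3-O6 form, while O3-H3 and O3-O10 break.

The alkene partner is `[CH2:5]=[CH:4]CN1C(=O)C=CC1=O`, with a five-membered ring that holds one nitrogen and two carbonyl groups. A methylene group on that nitrogen bears C4, and C4 is joined to the terminal C5 by a double bond. The peracid `[O:6]=[C:7]([O:10][OH:3])C(F)(F)F` carries a trifluoromethyl group on C7. C7 also holds the carbonyl oxygen O6 and the oxygen O10, and O10 is bonded to O3, which bears H3. The trifluoromethyl group and the five-membered ring take no part in the drawn bond changes. On the right stand `O=C1C=CC(=O)N1C[C@H:4]1[CH2:5][O:3]1` and `[O:10]=[C:7]([OH:6])C(F)(F)F`. In the first of these O3 bridges C4 and C5. In the second the former H3 sits on O6, and O10 is the carbonyl oxygen on C7. The step drawn here, read from left to right, is an epoxidation of an alkene by a peracid (the Prilezhaev reaction).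

What follows is electronic energy at B3LYP-D3(BJ)/def2-SVP in the gas phase, with each barrier counted from the complex of the two partners, wherever nothing else is named. By bond order is meant the Wiberg bond order in the IAO basis. The atom to look at on this path is O3, which has to move from O10 to C4 and C5. 26% into the stretch of the path in which the bonds change, the electronic energy at B3LYP-D3(BJ)/def2-SVP in the gas phase stands at 16.5 kcal/mol above the complex of the two partners; C5-O3 is 2.13 Å long (bond order 0.22), C4-O3 is 2.30 Å long (0.17), H3-O6 is 1.75 Å long (0.10), O3-H3 is 1.00 Å long (0.75), O3-O10 is 1.72 Å long (0.65).

With O3 as the atom in transit, where does the transition state lie? The transition state is reached at 37% of the stretch of the path in which the bonds change. The transfer of O3 costs a 17.4 kcal/mol barrier in electronic energy above the complex of the two partners at B3LYP-D3(BJ)/def2-SVP in the gas phase. Beside it, for the same transfer of O3, stands a 26.6 kcal/mol barrier in electronic energy above the complex of the two partners at ωB97M-V/def2-TZVP//B3LYP-D3(BJ)/def2-SVP in the gas phase.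

How far have the bonds around O3 come at that saddle point? Judged by how far the bond changes have come at the transition state, 26% on average (under 40% early, over 60% late), the transition state is early; the per cent of the stretch says where it lies on the way, which is another measure.

Do C5-O3, C4-O3, O3-O10, O3-H3 and H3-O6 change together or one after the other? Along the path O3-H3 lags behind O3-O10, and along the path C5-O3 changes before O3-H3. At H3, along the path O3-H3 and H3-O6 change together. Along the path the bonds change in one stage. O3-O10 reaches half of its change at 39% of the stretch of the path in which the bonds change, and O3-H3 reaches half of its change at 88% of that stretch.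

Now look at H3, which has to pass from O3 to O6, and at the three-membered ring closing on O3. 99% into the stretch of the path in which the bonds change, the electronic energy at B3LYP-D3(BJ)/def2-SVP in the gas phase stands at 29.6 kcal/mol below the complex of the two partners; C5-O3 is 1.47 Å long (bond order 0.90), C4-O3 is 1.64 Å long (0.84), H3-O6 is 1.11 Å long (0.63), O3-H3 is 1.51 Å long (0.21), O3-O10 is 2.35 Å long (0.02). The path goes on beyond the point at 99% of that stretch: the energy there is still 30.9 kcal/mol above the minimum at the product end of the path. The step as a whole has a reaction energy of -60.5 kcal/mol in electronic energy between the minima at the two ends of the path at B3LYP-D3(BJ)/def2-SVP in the gas phase.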